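`[CH3:4][OH:6].CC(=O)OC[C:1](C(F)F)=[O:9]>>[CH2:4]=[O:6].CC(=O)OC[C@@H:1](C(F)F)[OH:9]`

`[CH3:4][OH:6].FC(F)[C:1](c1ccccn1)=[O:9]>>[CH2:4]=[O:6].FC(F)[C@@H:1](c1ccccn1)[OH:9]`

The two reactions drawn here belong to one class: read from left to right, each is an uncatalysed transfer of two hydrogens from an alcohol to a carbonyl group.

Same in both: the alcohol is methanol, `[CH3:4][OH:6]`, and its partner is a ketone whose carbonyl carbon C1, double-bonded to O9, carries a difluoromethyl group. The bond changes are the same too. H4-C4 breaks and H4-C1 forms, so H4 ends up on the carbonyl carbon. O6-H6 breaks and H6-O9 forms, so H6 ends up on the carbonyl oxygen. C4-O6 rises to a double bond, and C1-O9 drops to a single bond.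

The one difference is the remaining group on C1. In the acetoxymethyl member, that group's methylene carbon is bonded to C1, and the ester oxygen is bonded to that methylene. The 2-pyridyl member has a six-membered ring with one nitrogen. That ring is bonded to C1 through the carbon next to its nitrogen. In each member the changed group stands directly on C1, an atom that takes up a new bond, and none of the group's own bonds form or break.

Products: both give formaldehyde, `C=O`. The ketone becomes a secondary alcohol, `CC(=O)OC[C@H](O)C(F)F` in the acetoxymethyl member and `O[C@H](c1ccccn1)C(F)F` in the 2-pyridyl member.

Two barriers that lie 1.0 kcal/mol or less apart count as too close to call; no structure is optimised anew for either level: the geometries are those of B3LYP-D3(BJ)/def2-SVP; electronic energy and the gas phase hold for every barrier here; the zero of both barriers is the separated molecules.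

At B3LYP-D3(BJ)/def2-SVP, the acetoxymethyl member has a barrier of 17.3 kcal/mol and the 2-pyridyl member one of 21.1 kcal/mol; the acetoxymethyl member's is the lower by 3.8 kcal/mol.

At B3LYP-D3(BJ)/def2-TZVP one finds a barrier of 24.6 kcal/mol for the acetoxymethyl member and of 27.1 kcal/mol for the 2-pyridyl member; the acetoxymethyl member's is the lower by 2.5 kcal/mol.

The barriers move by +7.3 kcal/mol for the acetoxymethyl member and by +6.0 kcal/mol for the 2-pyridyl member between B3LYP-D3(BJ)/def2-SVP and B3LYP-D3(BJ)/def2-TZVP; the 2-pyridyl member's barrier less the acetoxymethyl member's makes a gap of +3.8 kcal/mol before the change and of +2.5 kcal/mol after, a move of 1.3 kcal/mol.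

Taking the counted pairs of the class together, 250 pairs of 226 reactions, the median size of a barrier's move is 5.5 kcal/mol, that of a gap's move 0.4 kcal/mol; 0.8 kcal/mol or less holds for eight of ten gaps; of the 136 pairs whose gap is called at B3LYP-D3(BJ)/def2-SVP, the order is kept at B3LYP-D3(BJ)/def2-TZVP by 104, turned round by none and too close to call for 32; this pair is one of those counted.

For a further pair of this class, the gap at B3LYP-D3(BJ)/def2-TZVP is estimated as the gap at B3LYP-D3(BJ)/def2-SVP, plus or minus 0.8 kcal/mol in eight cases of ten; against a gap's 0.4 kcal/mol, a barrier's own median move is 5.5 kcal/mol: twice as much or more; what is counted is how the change of level carries through a pair, not the error of either level.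

With 1.3 kcal/mol, the move of this pair's gap lies beyond the 0.8 kcal/mol that eight of ten keep; the order of the two holds, with the acetoxymethyl member the lower at B3LYP-D3(BJ)/def2-SVP as at B3LYP-D3(BJ)/def2-TZVP.

How often such an estimate holds was counted on some computed cases of the class; for further cases it may hold less often.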